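`c1coc(-c2[c:6]([O:7][CH2:5][CH:2]=[CH2:12])[cH:9][cH:11][cH:1][cH:4]2)n1`

I need C9-C12 made and O7-C5 broken in `c1coc(-c2[c:6]([O:7][CH2:5][CH:2]=[CH2:12])[cH:9][cH:11][cH:1][cH:4]2)n1>>c1coc(C2=[CH:4][CH:1]=[CH:11][C@H:9]([CH2:12][CH:2]=[CH2:5])[C:6]2=[O:7])n1`. O7 sits on C6 of the six-membered carbon ring. From O7 the allyl chain runs through C5 and C2 to C12, and its double bond is C2-C12. C9 is the ring carbon beside C6 that carries a hydrogen. The five-membered ring stands on the other neighbour of C6. In the product C9 carries C12 and keeps its hydrogen. C6-O7 rises to a double bond, which makes C6 a ketone carbon. C5-C2 rises to a double bond, and C2-C12 drops to a single bond.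

As drawn, from left to right, this step is a Claisen-type [3,3]-sigmatropic rearrangement of an allyl vinyl or allyl aryl ether, sulfide or amine.

At the saddle point six of the labelled atoms form a ring, and its shape is a chair. Now the open questions. How high is the barrier? What is the reaction energy? How far do these numbers differ from level to level?

I fix the structures now. The saddle point and the minima on both sides were optimised at B3LYP-D3(BJ)/def2-SVP, and each further level is a single point on those geometries. Here the level is B3LYP-D3(BJ)/def2-SVP in the gas phase, energies are told in electronic energy and a barrier is measured from the reactant at its lowest located minimum, save where something else is named. The calculation gives a barrier of 33.5 kcal/mol above the reactant at its lowest located minimum, in electronic energy at B3LYP-D3(BJ)/def2-SVP in the gas phase. For the two ends I note a reaction energy that comes to 11.3 kcal/mol between the reactant and the product, each at its lowest located minimum, in electronic energy at B3LYP-D3(BJ)/def2-SVP in the gas phase.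

I take the other levels one functional after another. I start with B3LYP/def2-SVP, which has the same basis set. Here I get a barrier of 37.8 kcal/mol above the reactant at its lowest located minimum, in electronic energy at B3LYP/def2-SVP//B3LYP-D3(BJ)/def2-SVP in the gas phase. Its companion is a reaction energy that comes to 11.9 kcal/mol between the reactant and the product, each at its lowest located minimum, in electronic energy at B3LYP/def2-SVP//B3LYP-D3(BJ)/def2-SVP in the gas phase. I write down the shift: from B3LYP-D3(BJ)/def2-SVP to B3LYP/def2-SVP//B3LYP-D3(BJ)/def2-SVP the barrier, counted from the reactant at its lowest located minimum, rises by 4.3 kcal/mol; both barriers are in electronic energy in the gas phase.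

I turn to M06-2X/6-31G(d), a different functional with a different basis set. This single point yields a barrier of 40.6 kcal/mol above the reactant at its lowest located minimum, in electronic energy at M06-2X/6-31G(d)//B3LYP-D3(BJ)/def2-SVP in the gas phase. For the two ends it yields a reaction energy that comes to 12.4 kcal/mol between the reactant and the product, each at its lowest located minimum, in electronic energy at M06-2X/6-31G(d)//B3LYP-D3(BJ)/def2-SVP in the gas phase. From B3LYP-D3(BJ)/def2-SVP to M06-2X/6-31G(d)//B3LYP-D3(BJ)/def2-SVP the barrier, counted from the reactant at its lowest located minimum, rises by 7.1 kcal/mol; both barriers are in electronic energy in the gas phase.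

Then comes ωB97X-D/6-311+G(d,p). I read a barrier of 37.9 kcal/mol above the reactant at its lowest located minimum, in electronic energy at ωB97X-D/6-311+G(d,p)//B3LYP-D3(BJ)/def2-SVP in the gas phase. Beside it stands a reaction energy that comes to 7.8 kcal/mol between the reactant and the product, each at its lowest located minimum, in electronic energy at ωB97X-D/6-311+G(d,p)//B3LYP-D3(BJ)/def2-SVP in the gas phase. From B3LYP-D3(BJ)/def2-SVP to ωB97X-D/6-311+G(d,p)//B3LYP-D3(BJ)/def2-SVP the barrier, counted from the reactant at its lowest located minimum, rises by 4.4 kcal/mol; both barriers are in electronic energy in the gas phase.

The last single point has a barrier of 39.5 kcal/mol above the reactant at its lowest located minimum, in electronic energy at ωB97X-D/def2-TZVP//B3LYP-D3(BJ)/def2-SVP in the gas phase. With it goes a reaction energy that comes to 9.3 kcal/mol between the reactant and the product, each at its lowest located minimum, in electronic energy at ωB97X-D/def2-TZVP//B3LYP-D3(BJ)/def2-SVP in the gas phase. From B3LYP-D3(BJ)/def2-SVP to ωB97X-D/def2-TZVP//B3LYP-D3(BJ)/def2-SVP the barrier, counted from the reactant at its lowest located minimum, rises by 6.0 kcal/mol; both barriers are in electronic energy in the gas phase.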